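`CC(=O)OCC/[C:4]([CH2:6]COC(C)=O)=[O+:8]/[O-:3]>>CC(=O)OCC/[C:4](=[CH:6]/COC(C)=O)[O:8][OH:3]`

`c1cncc(C/[C:4](=[O+:8]/[O-:3])[CH2:6]c2cccnc2)c1>>c1cncc(C/[C:4]([O:8][OH:3])=[CH:6]/c2cccnc2)c1`

Each of the two reactions drawn here, read from left to right, is a 1,4-shift of a hydrogen from the syn alkyl group of a carbonyl oxide to its end oxygen.

The change between the two structures is the group on C6 and on the other methylene carbon bonded to C4: an acetoxymethyl group in the acetoxymethyl member, a 3-pyridyl group in the 3-pyridyl member. In the acetoxymethyl member, C6 is bonded to a methylene carbon whose oxygen carries an acetyl group. In the 3-pyridyl member, C6 is bonded directly to a carbon of a pyridine ring. Each reactant has the same core: C4 is double-bonded to O8, which bears the formal positive charge, and O8 is bonded to O3, which bears the formal negative charge. C4 also carries two arms. One is C6, a methylene carbon holding H6 and the group. The other is a second methylene carbon, which holds the group of the same member, so the group stands on both arms. In both members H6 moves from C6 to O3: H6-O3 forms and H6-C6 breaks. C6-C4 rises to a double bond, and C4-O8 drops to a single bond. The group on C6 therefore sits directly on a reacting atom, the carbon that loses a bond to H6. Each product is an alkenyl hydroperoxide with no formal charges. C4 carries O8, O8 carries O3, and O3 carries the former H6, while C6 keeps its group and one hydrogen.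

Which barrier is the lower is said only for gaps over 1.0 kcal/mol; every barrier below is an electronic energy at B3LYP-D3(BJ)/def2-SVP; the zero of both barriers is the reactant at its lowest located minimum; the energies in both media rest on the geometries optimised in the gas phase.

The barriers in the gas phase are 17.3 kcal/mol for the acetoxymethyl member and 19.7 kcal/mol for the 3-pyridyl member; the acetoxymethyl member's is the lower by 2.4 kcal/mol.

In a conductor-like polarizable continuum model of acetonitrile the barrier is 19.5 kcal/mol for the acetoxymethyl member and 21.5 kcal/mol for the 3-pyridyl member: the acetoxymethyl member has the lower barrier, by 2.0 kcal/mol.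

The barriers move by +2.2 kcal/mol for the acetoxymethyl member and by +1.8 kcal/mol for the 3-pyridyl member between the gas phase and the conductor-like model of acetonitrile; the gap, the 3-pyridyl member's barrier less the acetoxymethyl member's, goes from +2.4 kcal/mol to +2.0 kcal/mol: a move of 0.4 kcal/mol.

Among 82 counted pairs that 38 reactions of the class form, the median size of a barrier's move is 2.2 kcal/mol, that of a gap's move 0.9 kcal/mol; 1.9 kcal/mol or less is the move of eight gaps in ten; of the 54 pairs whose gap is called in the gas phase, the order in the conductor-like model of acetonitrile is the same in 46, the reverse in 1 and too close to call in 7; the count takes in this pair too.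

Should a further pair of this class come up, the estimate of the gap in the conductor-like model of acetonitrile is the gap in the gas phase, to within 1.9 kcal/mol in eight cases of ten; a barrier by itself moves by 2.2 kcal/mol in the median, at least twice as far as a gap (0.9 kcal/mol); how true the continuum model is lies outside these numbers.

Here the gap moves by 0.4 kcal/mol, which is within the allowance of 1.9 kcal/mol; the pair's order holds: the acetoxymethyl member has the lower barrier in the gas phase and in the conductor-like model of acetonitrile.

How often such an estimate holds was counted on some computed cases of the class; for further cases it may hold less often.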